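`CCO[C@@H:9](C)[C:3](=O)[CH:7]=[N+:5]=[N-:6]>>CCO[C@@H:9](C)[CH:7]=[C:3]=O.[N:5]#[N:6]`

`C[C@@H:9](C1OCCO1)[C:3](=O)[CH:7]=[N+:5]=[N-:6]>>C[C@@H:9](C1OCCO1)[CH:7]=[C:3]=O.[N:5]#[N:6]`

The pair shown is made of two reactions of a single class: each time, from left to right as drawn, a Wolff rearrangement.

The single change between the two structures is the group on C9: an ethoxy group in the ethoxy member, a 1,3-dioxolan-2-yl group in the 1,3-dioxolan-2-yl member. The ethoxy group is attached through its oxygen atom. The 1,3-dioxolan-2-yl group is a five-membered ring of three carbon atoms and two oxygen atoms, attached through the ring carbon bonded to both oxygen atoms.

The left-hand side of each reaction holds one molecule, a diazo ketone: the carbonyl carbon C3 is bonded to C9 and to C7, and C7 carries the diazo unit N5-N6. The right-hand side holds two molecules, a ketene and dinitrogen. In both members, C9-C7 is a new bond, while C9-C3 and C7-N5 are gone. C3-C7, a single bond on the left-hand side, is a double bond in the ketene, and N5-N6, drawn double on the left-hand side, is the triple bond of dinitrogen.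

The changed group stands directly on C9, an atom whose bonds change: on the left-hand side C9 holds the group and C3, on the right-hand side the group and C7.

Right-hand side less left-hand side, taken between the separate, relaxed molecules of the two sides: that is either member's reaction energy; which member has the lower, that is the more negative, reaction energy is said only for differences above 1.0 kcal/mol; the four numbers rest on the structures optimised at B3LYP-D3(BJ)/def2-SVP, on which the harmonic frequencies are computed at the same level; the reaction energies compared come from the single level B3LYP-D3(BJ)/def2-SVP, for the gas phase; the conditions behind a free energy are an ideal gas at 1 atm for each molecule, and 298.15 K; both reactions split one molecule into two; the entropy gained with the new free motion enters only the free energy, with a minus sign.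

For the reaction energy in electronic energy the calculation returns -21.8 kcal/mol for the ethoxy member and -23.1 kcal/mol for the 1,3-dioxolan-2-yl member: a difference of 1.3 kcal/mol, and the 1,3-dioxolan-2-yl member lies lower.

The reaction energies in free energy are -34.8 kcal/mol (the ethoxy member) and -35.6 kcal/mol (the 1,3-dioxolan-2-yl member); neither is named as the lower, since 0.8 kcal/mol is too close to call.

On paper, the 1,3-dioxolan-2-yl member's reaction forwards and the ethoxy member's backwards add up to an exchange, whose energy is the 1,3-dioxolan-2-yl member's reaction energy less the ethoxy member's.

The step from electronic energy to free energy changes the reaction energy of the ethoxy member by -13.0 kcal/mol and that of the 1,3-dioxolan-2-yl member by -12.5 kcal/mol; with its sign, the difference is -1.3 kcal/mol before and -0.8 kcal/mol after the change, 0.5 kcal/mol apart.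

Within the class (135 counted pairs from 108 reactions), a reaction energy shifts by 12.5 kcal/mol in the median, a difference by 0.4 kcal/mol (sizes only); eight in ten differences change by 0.7 kcal/mol at most; ranking is possible in electronic energy for 63 pairs: in free energy the ranking comes out the same in 48, opposite in none, too close to call in 15; the pairs counted for the class include this pair.

Looking ahead to the next pair of this class, take the difference as it stands in electronic energy and use that value in free energy: eight pairs out of ten stay within 0.7 kcal/mol; the ranking is kept in 48 of 63 ranked pairs; one reaction energy alone shifts by 12.5 kcal/mol in the median, at least double the 0.4 kcal/mol of a difference; the counts compare one setting with the other and give no verdict on the harmonic treatment.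

For this pair the rule is off by 0.5 kcal/mol, a miss within the 0.7 kcal/mol that covers eight pairs in ten; the 1,3-dioxolan-2-yl member lies lower in electronic energy, while in free energy no lower member can be named.

How often such an estimate holds was counted on some computed cases of the class; for further cases it may hold less often.

On the same geometries the more reliable ωB97M-V/def2-TZVP gives electronic reaction energies of -33.6 kcal/mol for the ethoxy member and -35.0 kcal/mol for the 1,3-dioxolan-2-yl member.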